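Which bonds change when this ring compound splits into two molecules, and what does each ring atom become? In `O=[c:8]1[o:9][n:5][c:3]([CH2:7]c2cccnc2)[o:1]1>>O=[C:8]=[O:9].c1cncc([CH2:7][N:5]=[C:3]=[O:1])c1`, the groups at the reacting atoms can be read off the drawing: ring carbon C3 carries the methylene carbon C7, and ring carbon C8 carries a carbonyl oxygen outside the ring. The step drawn here, read from left to right, is a loss of carbon dioxide from a dioxazolone to an isocyanate (the Lossen type). The reactant `O=[c:8]1[o:9][n:5][c:3]([CH2:7]c2cccnc2)[o:1]1` has a five-membered ring of C8, O9, N5, C3 and O1, in which N5 is bonded to O9 and to C3, and O1 bridges C3 and C8. Outside the ring, C7 bears two hydrogens and a pyridine ring, attached through the ring carbon next but one to the ring nitrogen. The product side has two molecules. Carbon dioxide `O=[C:8]=[O:9]` contains C8, its carbonyl oxygen and O9. The isocyanate `[O:1]=[C:3]=[N:5][CH2:7]c1cccnc1` contains the chain C7, N5, C3, O1. The ring opens at two places: N5-O9 breaks and C8-O1 breaks. C7-C3 also breaks, and C7-N5 is the new bond: C7 passes from C3 to N5. C3-O1 rises to a double bond, and O9-C8 rises to a double bond. Reaction energies are differences between the separate, relaxed molecules of the two sides; only the level of the energy changes: the geometries are those of B3LYP-D3(BJ)/def2-SVP; the comparison is of electronic energies in the gas phase. For this step the calculation gives a reaction energy of -38.8 kcal/mol at B3LYP-D3(BJ)/def2-SVP and of -42.7 kcal/mol at B3LYP-D3(BJ)/def2-TZVP: the reaction energy shifts by -3.9 kcal/mol. In this class, with 256 steps counted, the median shift is -3.9 kcal/mol, with eight of ten between -4.5 kcal/mol and -3.5 kcal/mol; this step is among those counted and lies inside that span. On a further step of the class, take 3.9 kcal/mol off its reaction energy at B3LYP-D3(BJ)/def2-SVP to estimate the one at B3LYP-D3(BJ)/def2-TZVP; the margin is 0.6 kcal/mol, that span's farthest reach from its median; that margin is on the change of level alone. On this step -38.8 kcal/mol less 3.9 kcal/mol gives -42.7 kcal/mol, which is the value computed at B3LYP-D3(BJ)/def2-TZVP to the tenth.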